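The reactant `C[C@@:7]1(CC#N)[CH2:6][O:1][C:8]1=O` is a four-membered ring. C7 carries a methyl group and a cyanomethyl group, and it bears no hydrogen. The cyano group stands one carbon away from C7. One ring neighbour of C7 is C6, a methylene carbon, and the other is C8, the carbonyl carbon of the ring ester. O1 links C6 to C8 and closes the ring.

Which bonds go on each path? Each path breaks two opposite bonds of the ring. The first path is the loss of a ketene, `C[C@@:7]1(CC#N)[CH2:6][O:1][C:8]1=O>>C[C:7](CC#N)=[C:8]=O.[CH2:6]=[O:1]`. There C7-C6 breaks and O1-C8 breaks, while C7-C8 rises to a double bond and C6-O1 rises to a double bond. The fragments are the ketene `CC(=C=O)CC#N` and formaldehyde, `C=O`. The second path is the loss of carbon dioxide, `C[C@@:7]1(CC#N)[CH2:6][O:1][C:8]1=O>>C[C:7](CC#N)=[CH2:6].O=[C:8]=[O:1]`. There C7-C8 breaks and C6-O1 breaks, while C7-C6 rises to a double bond and O1-C8 rises to a double bond. The fragments are the alkene `C=C(C)CC#N` and carbon dioxide, `O=C=O`.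

What should one expect from these structures alone? The forecaster thought that the ring carbon-oxygen bond would be the weak link on both paths. The forecaster argued that carbon dioxide would be a very stable fragment to release. It reasoned that C7-C8 would be the weaker carbon-carbon bond of the ring. The forming ketene should bring more geometric distortion, and formaldehyde should be a far poorer leaving fragment than carbon dioxide. The cyanomethyl group was thought to give no help at C7 on the ketene path. The forecaster expected that the loss of carbon dioxide path would have the lower barrier, and that the gap between the two barriers would be clear.

Energies are given in electronic energy at ωB97M-V/def2-TZVP//B3LYP-D3(BJ)/def2-SVP in the gas phase, unless something else is named, and a barrier is counted from the reactant at its lowest located minimum. The blind forecast that the loss of carbon dioxide path would have the lower barrier holds: the barrier in electronic energy above the reactant at its lowest located minimum at ωB97M-V/def2-TZVP//B3LYP-D3(BJ)/def2-SVP in the gas phase on the loss of a ketene path, 65.5 kcal/mol, is higher than that on the loss of carbon dioxide path, 44.5 kcal/mol. On the size of the gap, the blind forecast of 10.0 kcal/mol for the gap by which the loss of carbon dioxide path would lie below the other, both barriers taken in electronic energy above the reactant at its lowest located minimum at ωB97M-V/def2-TZVP//B3LYP-D3(BJ)/def2-SVP in the gas phase, came out 11.0 kcal/mol too small.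

What stands, then, between the two paths? The loss of carbon dioxide path is favoured over the loss of a ketene path, of the paths computed, and the barrier in electronic energy above the reactant at its lowest located minimum at ωB97M-V/def2-TZVP//B3LYP-D3(BJ)/def2-SVP in the gas phase of the loss of carbon dioxide path lies 21.0 kcal/mol below that of the loss of a ketene path.

How far have the ring bonds come at each transition state? By bond order is meant the Wiberg bond order in the IAO basis, at B3LYP-D3(BJ)/def2-SVP. On the ketene side, C7-C6 has made 68% of its change in bond order at the transition state of the loss of a ketene path, and O1-C8 has made 67% of its change in bond order. C7-C6 and O1-C8 are about equally far along at the transition state of the loss of a ketene path. On the carbon dioxide side, C7-C8 has made 46% of its change in bond order at the transition state of the loss of carbon dioxide path, and C6-O1 has made 72% of its change in bond order. C6-O1 is further along than C7-C8 at the transition state of the loss of carbon dioxide path.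

Where on the way to the fragments do the two saddle points stand? Set side by side, the mean share of their change in bond order that the two breaking bonds have made at the transition state of the loss of a ketene path, 68%, is larger than that at the transition state of the loss of carbon dioxide path, 59%. The transition state of the loss of a ketene path is late, and the transition state of the loss of carbon dioxide path is central. The balance between the breaking bonds comes next: the synchronicity at the transition state of the loss of carbon dioxide path, 0.78, is smaller than that at the transition state of the loss of a ketene path, 0.99.

What do the two sides of each reaction come to once the fragments stand apart? The reaction energy in electronic energy between the separate, relaxed molecules of the two sides at ωB97M-V/def2-TZVP//B3LYP-D3(BJ)/def2-SVP in the gas phase on the loss of carbon dioxide path, -11.7 kcal/mol, is lower than that on the loss of a ketene path, 40.9 kcal/mol.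

A last pair of barriers comes from the method of the optimised structures themselves. The barrier in electronic energy above the reactant at its lowest located minimum at B3LYP-D3(BJ)/def2-SVP in the gas phase on the loss of a ketene path, 61.0 kcal/mol, is higher than that on the loss of carbon dioxide path, 40.3 kcal/mol.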